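Study note on `C1[CH2:1][CH:9]1[CH2:2][OH:4]>>C1[CH2:1][CH2:2][CH:9]1[OH:4]`.

To the forecaster, the first thing in view was a neutral, closed-shell alcohol that would have to rebuild its skeleton in one motion. Before following that thought, I want the structures straight. The reactant `[OH:4][CH2:2][CH:9]1C[CH2:1]1` has a three-membered ring made of C1, C9 and one unlabelled carbon. C2 hangs off C9, and the hydroxyl oxygen O4 sits on C2. The product `[OH:4][CH:9]1C[CH2:1][CH2:2]1` has a four-membered ring made of C1, C2, C9 and that unlabelled carbon, and O4 now sits on C9. So C9-C1 breaks and O4-C2 breaks, while C2-C1 forms and O4-C9 forms. Two bonds break, two form, and all of this is one step.

The forecaster pictured C1 and O4 trading places over C2 and C9. It reasoned that both groups would have to bridge those two carbons at once. It also thought that the electrons of two single bonds would have to reorganise in an awkward sense. The forecaster argued that nothing would help from outside: no charge separation, no solvent, no catalyst. It thought that swapping a three-membered ring for a four-membered one should repay only part of the cost. The forecaster concluded that the step should be hard, with a barrier in the range of neutral four-centre exchanges.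

For the geometry, the forecaster reasoned that C9-C1 should be clearly stretched, with C1 roughly equidistant between C9 and C2. It expected O4-C9 to be shorter than C9-C1 since a smaller oxygen would bridge more tightly. The forecaster judged that each partial bond should stand near the middle of its change, which would make the transition state central.

Now to the calculation, energies to begin with. The convention for everything below: barriers are counted from the minimum at the reactant end of the path; unless something else is named they are given in electronic energy, in the gas phase, at B3LYP-D3(BJ)/def2-SVP. How high is the climb? The calculation arrives at a barrier of 93.5 kcal/mol in electronic energy above the minimum at the reactant end of the path at B3LYP-D3(BJ)/def2-SVP in the gas phase. The blind forecast of 66.0 kcal/mol for the barrier in electronic energy above the minimum at the reactant end of the path at B3LYP-D3(BJ)/def2-SVP in the gas phase was 27.5 kcal/mol too low. The step as a whole comes out with a -4.4 kcal/mol reaction energy in electronic energy between the minima at the two ends of the path at B3LYP-D3(BJ)/def2-SVP in the gas phase.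

Next, the saddle point itself, which has a single imaginary frequency of 851i cm-1. Which bonds carry that motion? Of the stretching of the four forming and breaking bonds in the imaginary mode, O4-C9 makes up 38%, and of the stretching of the four forming and breaking bonds in the imaginary mode, C9-C1 makes up 28%.

Then the lengths, beginning with the ring bond that breaks. The optimised structures give a C9-C1 distance of 1.50 Å at the reactant end of the path and a C9-C1 distance of 2.00 Å at the transition state. The forecast of 2.08 Å for C9-C1 was 0.08 Å too long, which counts as a hit.

On to the new bond at oxygen, where the computed path has an O4-C9 distance of 1.94 Å and an O4-C9 distance of 1.40 Å at the product end of the path. The blind forecast of 1.95 Å for O4-C9 at the transition state was 0.01 Å too long, which counts as a hit.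

Two bonds remain for the record. The old bond at oxygen has an O4-C2 distance of 1.41 Å at the reactant end of the path and an O4-C2 distance of 2.10 Å at the transition state. The new ring bond has a C2-C1 distance of 2.40 Å and a C2-C1 distance of 1.55 Å at the product end of the path. At the transition state C1 thus lies closer to C9 than to C2, rather than roughly equidistant as forecast.

Lengths alone leave the electrons out, so charges and bond orders come next. One note on terms: the bond orders are of Wiberg's kind, in the IAO basis and the charges are IAO charges. At the carbon that receives oxygen, the calculation has C9 with a charge of -0.13 e at the reactant end of the path and C9 with a charge of 0.05 e at the transition state. The oxygen itself has O4 with a charge of -0.53 e at the reactant end of the path and O4 with a charge of -0.67 e at the transition state.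

For the bonds, start with the pair that forms: the bond order of C2-C1 at the transition state, 0.34, and that of O4-C9, 0.37, are about the same. Then the pair that breaks: the bond order of C9-C1 at the transition state, 0.32, and that of O4-C2, 0.35, are about the same.

How far has each bond come? C2-C1 has covered 34% of the way to its product bond order at the transition state, and O4-C9 has covered 35% of the way to its product bond order. For the breaking pair, C9-C1 has covered 69% of the way to its product bond order, and O4-C2 has covered 67% of the way to its product bond order. On average the four forming and breaking bonds stand at 51% of their change in bond order. Along the path the bonds change in one stage.

As for the overall look of the saddle point, the blind forecast that the transition state would be central holds: the saddle point is central.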